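In `[Cl:5][C:7][Cl:4].CC(C)(C1CCC1)[C:1]#[CH:9]>>CC(C)(C1CCC1)[C:1]1=[CH:9][C@:7]1([Cl:5])[Cl:4]` you have two bonds to make, C7-C9 and C7-C1. The step drawn here, read from left to right, is an addition of a singlet carbene to an alkyne (a cyclopropene forms). And what has to be broken? No drawn bond is gone on the product side: C9-C1 is drawn triple on the left and double on the right.

What are you looking at on the left? You count two molecules there. The first, `[Cl:5][C:7][Cl:4]`, is dichlorocarbene: C7 is a carbon with just two bonds, to Cl5 and Cl4. The second, `[CH:9]#[C:1]C(C)(C)C1CCC1`, is a terminal alkyne. Which alkyne carbon carries what? C9 is the end of the chain and bears one hydrogen. C1 is the inner alkyne carbon, and it bears a quaternary carbon with two methyl groups and a cyclobutyl ring.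

And on the right? You count one molecule, `CC(C)([C:1]1=[CH:9][C:7]1([Cl:5])[Cl:4])C1CCC1`, a cyclopropene with a three-membered ring. Which atoms make up that ring? They are C1, C9 and C7. Where is the ring's double bond? It is C9-C1, with the hydrogen on C9 and the quaternary carbon on C1. Where are the chlorine atoms? Cl5 and Cl4 both stand on C7, the one saturated ring carbon.

The class is one in which two molecules become one; a single level serves throughout, B3LYP-D3(BJ)/def2-SVP in the gas phase, for geometries and harmonic frequencies too; both reaction energies are differences between the separate, relaxed molecules of the two sides, product side less reactant side; each species counts as an ideal gas at 1 atm, 298.15 K. This step has an electronic reaction energy of -75.7 kcal/mol; in free energy it stands at -59.2 kcal/mol: a correction of +16.5 kcal/mol. The entropy term alone comes to +13.5 kcal/mol: the product is one molecule where two moved and turned freely, and that motion is now vibration; the rest of the correction, +3.0 kcal/mol, is zero-point energy and thermal enthalpy. Across all classes, over 22,021 computed steps in which two molecules become one (none larger than 28 non-hydrogen atoms), the correction has a median of +18.1 kcal/mol, and four in five lie between +16.1 kcal/mol and +19.7 kcal/mol; where no class is known, add 18.1 kcal/mol to the electronic reaction energy and keep a margin of 2.0 kcal/mol. That count is mostly of cycloadditions, though, and a whole class of any kind can lie outside its margin, often at about 15 kcal/mol. Set apart as this class, 239 counted steps show a median correction of +16.0 kcal/mol, with +15.2 kcal/mol to +16.9 kcal/mol for four in five; this step lies inside that range. To estimate the reaction energy in free energy of a further step of this class, add 16.0 kcal/mol to its electronic reaction energy and allow 0.9 kcal/mol (how far that range reaches from its median); the margins told here describe the correction's spread, not the reaction energy's accuracy. For this step the count of molecules alone leads to -57.6 kcal/mol, the calculation to -59.2 kcal/mol: a gap of 1.6 kcal/mol, inside the count's margin of 2.0 kcal/mol. With the class's median instead, -75.7 kcal/mol plus 16.0 kcal/mol makes -59.7 kcal/mol, 0.5 kcal/mol away from the computed -59.2 kcal/mol, inside the class's margin of 0.9 kcal/mol; on this step the class's rule is the closer of the two. With the geometries unchanged, a better level, ωB97M-V/def2-TZVP, gives this step an electronic reaction energy of -68.6 kcal/mol.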